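`C[C:1]1=[CH:2]C[CH:4]=[CH:8]1.FC(F)(F)[CH:3]=[O:9]>>C[C:1]1=[CH:8][C@@H:4]2C[C@H:2]1[C@@H:3](C(F)(F)F)[O:9]2`

`N#C[C:1]1=[CH:2]C[CH:4]=[CH:8]1.FC(F)(F)[CH:3]=[O:9]>>N#C[C:1]1=[CH:8][C@H:4]2C[C@@H:2]1[C@H:3](C(F)(F)F)[O:9]2`

One class holds both reactions shown: taken from left to right as drawn, either one is a hetero-Diels-Alder reaction of a diene with a heterodienophile.

Same in both reactions: the left-hand side holds two separate molecules, and the right-hand side holds one. On the left, a five-membered carbon ring has double bonds at C2-C1 and C8-C4, with a methylene carbon linking C2 and C4. Its partner is an aldehyde with the carbonyl bond C3-O9 and a trifluoromethyl group on C3. On the right stands a bicycle: a six-membered ring runs through C1, C2, C3, O9, C4 and C8, and the methylene carbon bridges C2 and C4. Two bonds form, C2-C3 and C4-O9. C2-C1, C8-C4 and C3-O9 each drop to a single bond, and C1-C8 rises to a double bond. The one group that differs is the methyl group in the methyl member and the cyano group in the cyano member. On each side of both reactions it sits on C1. That puts it directly on an atom whose ring bonds change order. C1 gains no new partner, though. It is next to C2, which carries the new C2-C3 bond, and two ring bonds away from C4, which carries the new C4-O9 bond.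

Two reaction energies within 1.0 kcal/mol of each other are too close to call; otherwise the more negative one is named as the lower; neither the kind of energy nor the medium changes: each number is an electronic reaction energy in the gas phase; the same structures, those optimised at B3LYP-D3(BJ)/def2-SVP, are used at both levels; a reaction energy is, for both members, the difference between the separate, relaxed molecules of the two sides, left-hand side subtracted from right-hand side.

At B3LYP-D3(BJ)/def2-SVP, -20.7 kcal/mol is computed as the reaction energy of the methyl member, -18.6 kcal/mol as that of the cyano member; the difference comes to 2.1 kcal/mol, and the lower value belongs to the methyl member.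

At B3LYP-D3(BJ)/def2-TZVP the methyl member shows a reaction energy of -13.3 kcal/mol, the cyano member one of -11.2 kcal/mol, so that the methyl member lies 2.1 kcal/mol lower.

Subtracting the methyl member's reaction energy from the cyano member's gives the energy of a formal exchange: the cyano member's reaction forwards, the methyl member's backwards.

On going from B3LYP-D3(BJ)/def2-SVP to B3LYP-D3(BJ)/def2-TZVP the reaction energy of the methyl member shifts by +7.4 kcal/mol, the one of the cyano member by +7.4 kcal/mol; the difference is +2.1 kcal/mol both times: unchanged to the tenth.

Within the class (527 counted pairs from 530 reactions), signs aside, the median is 6.7 kcal/mol for a reaction energy's shift and 0.4 kcal/mol for a difference's change, and 1.0 kcal/mol bounds the change in eight pairs out of ten; ranking is possible at B3LYP-D3(BJ)/def2-SVP for 381 pairs: at B3LYP-D3(BJ)/def2-TZVP the ranking comes out the same in 360, opposite in 2, too close to call in 19; this pair was itself counted.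

Looking ahead to the next pair of this class, take the difference as it stands at B3LYP-D3(BJ)/def2-SVP and use that value at B3LYP-D3(BJ)/def2-TZVP: eight pairs out of ten stay within 1.0 kcal/mol; the ranking is kept in 360 of 381 ranked pairs; single reaction energies are shifted at least twice as much, 6.7 kcal/mol against 0.4 kcal/mol in the median; the accuracy of either level is not what these counts test.

In this pair the difference is the same to the tenth at both settings, within the rule's 1.0 kcal/mol; and the methyl member keeps the lower reaction energy from B3LYP-D3(BJ)/def2-SVP to B3LYP-D3(BJ)/def2-TZVP.

How often such an estimate holds was counted on some computed cases of the class; for further cases it may hold less often.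

B3LYP-D3(BJ)/def2-TZVP puts the reaction energies too high: on the same geometries ωB97M-V/def2-TZVP gives -22.0 kcal/mol for the methyl member and -19.4 kcal/mol for the cyano member.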